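How do I read this step, starting from the drawn structures and ending at its transition state?

Begin with the reactant, `C[CH:6](C)[C:5](=O)[CH:2]1[CH2:8][CH:7]1C`, and go round its labelled atoms one at a time. C5 is the carbonyl carbon. One of its neighbours is C6, the carbon through which an isopropyl group is attached, and C6 carries two methyl groups. The molecule also holds a three-membered ring. C2 belongs to that ring and is the other neighbour of C5. C7, also in the ring, bears a methyl group, and C8 is a methylene carbon.

Now set the two sides next to each other: `C[CH:6](C)[C:5](=O)[CH:2]1[CH2:8][CH:7]1C>>C[CH:6](C)[CH:2]=[C:5]=O.C[CH:7]=[CH2:8]`. On the right stand a ketene, `C[CH:6](C)[CH:2]=[C:5]=O`, and propene, `[CH2:8]=[CH:7]C`. Let us compare the neighbours of each labelled atom across the arrow. C6 is attached to C5 on the left and to C2 on the right, so C6-C5 breaks and C2-C6 is a new bond. C2 has lost both of its ring partners, so C2-C7 and C2-C8 break. On the right C5 has just two neighbours, C2 and the oxygen, and C2-C5 rises to a double bond. C7-C8 also rises to a double bond, and C7 keeps its methyl group. That makes three bonds that break and one that forms, all in the same step.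

What would one expect from the drawing alone? The forecaster thought the step would be very costly. It argued that the bonds lost would outweigh the bonds gained. It judged that nothing in the molecule would offer a low-energy route. The forecaster assumed that C6 could swing over to C2 once the ring bonds were largely severed. C2-C7 should then change ahead of C2-C6. The transition state should resemble the fragmented species, with the ring bonds largely gone and C2-C6 only beginning to form. It should therefore lie late. The path should run in two stages through a single saddle, with ring cleavage and then the shift of the isopropyl group and ketene formation.

Now to the calculation, which walks the atoms along the path. Unless something else is named, an energy here is an electronic energy at B3LYP-D3(BJ)/def2-SVP in the gas phase, and a barrier is counted from the minimum at the reactant end of the path. Bond orders are Wiberg bond orders in the IAO basis.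

Four bonds carry the story: C2-C7 and C2-C8 in the ring, C6-C5 at the carbonyl carbon, and C2-C6, the new bond. At each point, read every length next to its bond order. Look at the ring around C2 and at C6 on the climb: 24% into the stretch of the path in which the bonds change, the electronic energy at B3LYP-D3(BJ)/def2-SVP in the gas phase stands at 63.7 kcal/mol above the minimum at the reactant end of the path; C2-C6 is 2.45 Å long (bond order 0.04), C6-C5 is 1.57 Å long (0.89), C2-C7 is 2.08 Å long (0.52), C2-C8 is 2.20 Å long (0.53).

Keep those values in mind and ask the next question. Where does the transition state lie? The transition state lies at 58% of the stretch of the path in which the bonds change. Now look at the same four bonds at that saddle point: 58% into the stretch of the path in which the bonds change, the electronic energy at B3LYP-D3(BJ)/def2-SVP in the gas phase stands at 83.3 kcal/mol above the minimum at the reactant end of the path; C2-C6 is 2.11 Å long (bond order 0.31), C6-C5 is 1.73 Å long (0.60), C2-C7 is 2.65 Å long (0.08), C2-C8 is 2.72 Å long (0.08). At 58% of that stretch the path is not yet at its end: the energy there lies 58.9 kcal/mol above the minimum at the product end of the path. The step carries a 24.4 kcal/mol reaction energy in electronic energy between the minima at the two ends of the path at B3LYP-D3(BJ)/def2-SVP in the gas phase.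

How far have the bonds come at the saddle point? The blind forecast that the transition state would be late holds: judged by how far the bond changes have come, the transition state is late.

Do the bonds change together or one after the other? Take the ring bonds and the new bond in turn. C2-C7 is half changed at 27% of the stretch of the path in which the bonds change, and C2-C6 is half changed at 70% of that stretch. Turning to the sequence, the blind forecast that C2-C7 would change before C2-C6 along the path holds: along the path C2-C6 lags behind C2-C7. Along the path C2-C8 changes before C2-C6. What about the bond from C6 to the carbonyl carbon? Along the path C6-C5 lags behind C2-C7, and along the path C2-C8 changes before C6-C5. As for the shape of the whole path, the blind forecast that the path would run in two stages does not hold: the path runs in one stage.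

How high is the climb? It comes out as a barrier of 83.3 kcal/mol in electronic energy above the minimum at the reactant end of the path at B3LYP-D3(BJ)/def2-SVP in the gas phase. Beside it stands a barrier of 84.1 kcal/mol in electronic energy above the minimum at the reactant end of the path at ωB97M-V/def2-TZVP//B3LYP-D3(BJ)/def2-SVP in the gas phase. The blind forecast of 63.0 kcal/mol for the barrier in electronic energy above the minimum at the reactant end of the path at B3LYP-D3(BJ)/def2-SVP in the gas phase came out 20.3 kcal/mol too low.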